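`Br[C:4]([CH:2]=[C:6]=[O:8])=[O:9].CO[C:10]#[CH:5]`

What happens to the barrier when the methoxy group on C10 gives way to a methyl group and every other atom stays where it is? Let us draw the methoxy reaction on the board: `Br[C:4]([CH:2]=[C:6]=[O:8])=[O:9].CO[C:10]#[CH:5]>>CO[c:10]1[o:9][c:4](Br)[cH:2][c:6](=[O:8])[cH:5]1`. For the methyl member we keep the same partner and write the alkyne as `[CH:5]#[C:10]C`. O9-C10 and C6-C5 are the two new bonds. The drawn product holds a six-membered ring. We note where the change sits: on C10, an atom that gains a bond, and right next to C5, which gains the other. How high is each barrier, how long are the new bonds at each saddle point, and what charge do we find on the reacting atoms?

Energies are given in electronic energy at ωB97M-V/def2-TZVP//B3LYP-D3(BJ)/def2-SVP in the gas phase, unless something else is named, and a barrier is counted from the separated molecules. Setting the two members side by side in the calculation, going from the methoxy member to the methyl member raises the barrier in electronic energy above the separated molecules at ωB97M-V/def2-TZVP//B3LYP-D3(BJ)/def2-SVP in the gas phase by 11.9 kcal/mol, from 8.0 kcal/mol to 19.9 kcal/mol.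

Now we look at each saddle point in turn. By bond order is meant the Wiberg bond order in the IAO basis, by charge the IAO charge, at B3LYP-D3(BJ)/def2-SVP. The transition state is early in both members. We take the bond that ends on the varied atom, O9-C10, and ask how long it is at each saddle point. O9-C10 at the transition state of the methoxy member, 2.75 Å, is longer than that bond at the transition state of the methyl member, 2.45 Å. Then we move to the neighbouring atom C5 and its new bond, C6-C5. C6-C5 at the transition state of the methoxy member, 2.14 Å, is longer than that bond at the transition state of the methyl member, 1.85 Å. Which of the two new bonds has come further in each member? At the transition state of the methoxy member, O9-C10 is less advanced than C6-C5, and at the transition state of the methyl member, O9-C10 is less advanced than C6-C5.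

Now the charges, beginning with the two atoms of the alkyne that carry the new bonds. The charge on C10 at the transition state of the methoxy member, 0.27 e, is more positive than that at the transition state of the methyl member, 0.18 e, and the charge on C5 at the transition state of the methyl member, -0.23 e, is more positive than that at the transition state of the methoxy member, -0.32 e. On the other partner we read C6 and O9: the charge on C6 at the transition state of the methoxy member, 0.44 e, is more positive than that at the transition state of the methyl member, 0.41 e, while the charge on O9 at the transition state of the methoxy member, -0.40 e, and that at the transition state of the methyl member, -0.41 e, are about the same.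

Where does each step end once the ring has closed? The reaction energy in electronic energy between the separate, relaxed molecules of the two sides at ωB97M-V/def2-TZVP//B3LYP-D3(BJ)/def2-SVP in the gas phase for the methyl member, -47.7 kcal/mol, is higher than that for the methoxy member, -60.2 kcal/mol.

Does the barrier go along with the C6-C5 distance at the transition state in this pair? In this pair the lower barrier in electronic energy above the separated molecules at ωB97M-V/def2-TZVP//B3LYP-D3(BJ)/def2-SVP in the gas phase goes with the longer C6-C5 distance at the transition state.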